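The hydrogen member: `[cH:5]1[cH:4][n:9][n:6][cH:1][n:8]1.[CH2:2]=[CH2:11]>>[CH:5]1=[N:8][C@@H:1]2[N:6]=[N:9][C@H:4]1[CH2:2][CH2:11]2`. The trifluoroacetyl member: `[cH:5]1[cH:4][n:9][n:6][cH:1][n:8]1.O=C(C(F)(F)F)[CH:11]=[CH2:2]>>O=C(C(F)(F)F)[C@@H:11]1[C@H:1]2[N:6]=[N:9][C@H:4]([CH:5]=[N:8]2)[CH2:2]1`. The two reactions shown share their class: either one, taken from left to right as drawn, is a Diels-Alder reaction of an azine with an alkene or allene.

A single substitution on C11 separates the two structures: where the hydrogen member has a hydrogen atom, the trifluoroacetyl member has a trifluoroacetyl group. On the left-hand side of each reaction stand two separate molecules: the azine, a six-membered ring of C1, C4, C5, N6, N8 and N9, and an alkene whose double bond joins C2 and C11. On the right-hand side stands one bicyclic molecule, in which C2 and C11 form a two-carbon bridge between C4 and C1. In both members, two bonds form: C4-C2 and C1-C11. No bond between labelled atoms is lost outright. C2-C11 drops to a single bond. In the former azine ring, C4-N9, N6-C1, C5-C4 and C1-N8 are drawn as single bonds on the right-hand side, and N9-N6 and C5-N8 as double bonds. The carbonyl carbon of the trifluoroacetyl group is bonded to C11 on both sides. The group therefore sits directly on an atom whose bonds change: C11 carries the new bond C1-C11 and belongs to C2-C11. The other new bond, C4-C2, ends at C2, the neighbour of C11.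

Both reaction energies are defined alike: the difference between the separate, relaxed molecules of the two sides, with the left-hand side subtracted; two reaction energies within 1.0 kcal/mol of each other are too close to call; otherwise the more negative one is named as the lower; the reaction energies compared are electronic ones, for the gas phase; at neither level is a structure relaxed again: reactants and products stand as optimised at B3LYP-D3(BJ)/def2-SVP. At B3LYP-D3(BJ)/def2-SVP the reaction energy of the hydrogen member is -18.0 kcal/mol and that of the trifluoroacetyl member -14.7 kcal/mol; the hydrogen member's reaction energy is the lower of the two, by 3.3 kcal/mol. For the reaction energy at ωB97M-V/def2-TZVP the calculation returns -21.1 kcal/mol for the hydrogen member and -17.7 kcal/mol for the trifluoroacetyl member: a difference of 3.4 kcal/mol, and the hydrogen member lies lower. The difference, the trifluoroacetyl member's reaction energy less the hydrogen member's, is itself a reaction energy: that of a formal exchange, the trifluoroacetyl member's reaction run forwards and the hydrogen member's run backwards. Putting ωB97M-V/def2-TZVP in place of B3LYP-D3(BJ)/def2-SVP shifts the hydrogen member's reaction energy by -3.1 kcal/mol and the trifluoroacetyl member's by -3.0 kcal/mol; that takes the difference from +3.3 kcal/mol to +3.4 kcal/mol: a change of 0.1 kcal/mol. For this class the count runs over 319 pairs, which draw on 277 reactions: one reaction energy shifts by 3.7 kcal/mol and a pair's difference by 0.6 kcal/mol (median sizes); in eight pairs out of ten the difference changes by 1.2 kcal/mol at most; for the 233 pairs that can be ranked at B3LYP-D3(BJ)/def2-SVP, the ranking at ωB97M-V/def2-TZVP is the same in 198, reversed in 1 and too close to call in 34; this pair is one of the pairs counted for the class. If a further pair from the class is to be judged, take the difference as it stands at B3LYP-D3(BJ)/def2-SVP and use that value at ωB97M-V/def2-TZVP: eight pairs out of ten stay within 1.2 kcal/mol; of the 233 ranked pairs the ranking survives in 198; a difference changes by 0.6 kcal/mol in the median, a reaction energy on its own shifts by 3.7 kcal/mol: at least twice as much; whether either level is right in itself, these counts do not say. Held against that rule, this pair's difference changes by 0.1 kcal/mol, within the rule's 1.2 kcal/mol; the hydrogen member stays the lower member, at B3LYP-D3(BJ)/def2-SVP and at ωB97M-V/def2-TZVP.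

How often such an estimate holds was counted on some computed cases of the class; for further cases it may hold less often.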